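The forecaster thought at once of the ring on seeing `C[C:1]1(C)[CH:2]=[CH:4][CH:7]=[C:9](F)[S:8]1>>C[C:1](C)=[CH:2]/[CH:4]=[CH:7]\[C:9](F)=[S:8]`. As drawn, from left to right, this step is a six-electron ring opening of a 2H-thiopyran, in which the bond from sulfur to the saturated ring carbon breaks, to an open-chain thiocarbonyl compound with a cis middle double bond. Take the drawing atom by atom. The ring holds six atoms: S8, C1, C2, C4, C7 and C9. C1 is the saturated carbon and carries two methyl groups. C9 carries the fluorine and is bonded to S8. C2-C4 and C7-C9 are drawn as the ring double bonds. In the open chain S8-C1 is gone, C1-C2, C4-C7 and S8-C9 are drawn double, and C2-C4 and C7-C9 are drawn single. C1 ends up as a doubly bonded carbon that keeps its two methyl groups, and C9 ends up as the thiocarbonyl carbon that keeps its fluorine.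

The forecaster reasoned that the two methyl groups on C1 would make the bond to sulfur longer and weaker. It reasoned that this long, soft bond should put the barrier toward the lower end of the range for ring openings of this type. The forecaster expected S8-C1 at the transition state to be stretched beyond a normal single bond and still short of full separation. The forecaster argued that the carbon-sulfur double bond of the chain would be weak, so the chain should lie slightly above the ring. It reasoned that a slightly uphill step should make the transition state somewhat product-like. It judged that the geometry would still be ring-like, and it concluded that the transition state would be central.

Now to the calculation. The setting, unless another is named: electronic energy, B3LYP-D3(BJ)/def2-TZVP//B3LYP-D3(BJ)/def2-SVP, the gas phase, with a barrier measured from the minimum at the reactant end of the path. What does the route from ring to chain look like? The path runs in one stage, and the saddle point carries a single imaginary frequency of 343i cm-1. How high is that top? Reaching that saddle point takes a barrier that comes to 19.0 kcal/mol in electronic energy above the minimum at the reactant end of the path at B3LYP-D3(BJ)/def2-TZVP//B3LYP-D3(BJ)/def2-SVP in the gas phase. The blind forecast of 28.0 kcal/mol for the barrier in electronic energy above the minimum at the reactant end of the path at B3LYP-D3(BJ)/def2-TZVP//B3LYP-D3(BJ)/def2-SVP in the gas phase was 9.0 kcal/mol too high. The whole step comes with a reaction energy of 8.1 kcal/mol in electronic energy between the minima at the two ends of the path at B3LYP-D3(BJ)/def2-TZVP//B3LYP-D3(BJ)/def2-SVP in the gas phase.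

Next comes the one bond that breaks, and the question of how long it gets on the way to the top. The optimised structures have S8-C1 measuring 1.87 Å at the reactant end of the path and S8-C1 measuring 2.53 Å at the transition state. The forecast of 2.40 Å for S8-C1 was 0.13 Å too short, which counts as a hit.

How far has the molecule come at that point? The charges are IAO charges and the bond orders are of Wiberg's kind, in the IAO basis, at B3LYP-D3(BJ)/def2-SVP. The sulfur end of the breaking bond shows S8 with a charge of 0.15 e at the reactant end of the path and S8 with a charge of -0.09 e at the transition state. The carbon end shows C1 with a charge of 0.00 e at the reactant end of the path and C1 with a charge of 0.14 e at the transition state. The breaking bond itself stands at S8-C1 with a bond order of 0.35, and S8-C1 has made 65% of its change in bond order. On the way to double bonds, the saddle point has S8-C9 with a bond order of 1.45, C1-C2 with a bond order of 1.37 and C4-C7 with a bond order of 1.39. Going the other way are C2-C4 with a bond order of 1.44 and C7-C9 with a bond order of 1.37. The blind forecast that the transition state would be central does not hold: the saddle point is late. With the geometries unchanged, a better level, ωB97M-V/def2-TZVP, gives this step a barrier of 26.6 kcal/mol and a reaction energy of +13.7 kcal/mol.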